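`CCOC(=O)[C:2](=[CH2:5])[CH2:8][O:1][C:7]#[N:6]`

The reacting atoms form a ring of six atoms at the transition state, running O1, C7, N6, C5, C2, C8 and back to O1, in the reaction `CCOC(=O)[C:2](=[CH2:5])[CH2:8][O:1][C:7]#[N:6]>>CCOC(=O)[C:2]([CH2:5][N:6]=[C:7]=[O:1])=[CH2:8]`. The reactant is a cyanate with an ethyl ester on its carbon chain. The methylene carbon C8 carries O1, and O1 is joined to C7, which holds the terminal nitrogen N6 by a triple bond. At its other side, C8 is joined to C2, the middle carbon of the allyl unit, and C2 carries a double bond to the methylene end C5. The ethyl ester group sits on C2, attached through its carbonyl carbon; it is the only group on the ring apart from hydrogens. In the step as drawn, the carbon-oxygen bond O1-C8 breaks and the new bond N6-C5 forms. C2-C5 drops to a single bond, C8-C2 rises to a double bond, N6-C7 drops to a double bond, and C7-O1 rises to a double bond. The product is an isocyanate: C5 now bears the nitrogen of the isocyanate group, and C8 is the new methylene end on C2. This reaction's class has a card (a summary in numbers, counted over reactions of one class), which rests on 34 reactions of our own computing; each is, as drawn, a [3,3]-sigmatropic rearrangement of an allylic cyanate or thiocyanate to an isocyanate or isothiocyanate; without exception they start from an allyl cyanate. Among the card's reactions the group on the middle allyl carbon of the cyanate changes; that is all in which they differ as drawn. A barrier counts from the minimum at the reactant end of the path; all energies are electronic, at ωB97M-V/def2-TZVP//B3LYP-D3(BJ)/def2-SVP in the gas phase. Eight of ten barriers of the card lie between 18.8 kcal/mol and 23.4 kcal/mol; the median is 20.0 kcal/mol. The card's test on itself: each member is left out in turn and given the median of the others; the mean absolute error is 1.3 kcal/mol, and 79% of the estimates lie within two kcal/mol. This reaction's own estimate, made without it, is 20.1 kcal/mol. Calculated, this reaction's barrier is 18.7 kcal/mol. That lies at the lower edge of the span of the card's middle eight tenths, within 0.1 kcal/mol of that end. The estimate came out 1.4 kcal/mol too high, a miss about as large as the card's mean error of 1.3 kcal/mol. At the saddle point, for N6-C5 the card's middle eight tenths run from 2.33 Å to 2.44 Å, the card's estimate is 2.41 Å, the calculated length 2.33 Å; for O1-C8 the card's middle eight tenths run from 1.97 Å to 2.07 Å, the card's estimate is 2.02 Å, the calculated length 1.97 Å.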